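In `C[C@H:9]1[CH:6]=[C:8](C2OCCO2)[O:1]1>>C/[CH:9]=[CH:6]/[C:8](C1OCCO1)=[O:1]` the one bond that has to break is O1-C9, and every pair of atoms bonded in the product is already bonded in the reactant. The step drawn here, read from left to right, is a four-electron ring opening of a 2H-oxete. The reactant has a four-membered ring of O1, C9, C6 and C8, with O1 bridging C8 and C9 and a double bond between C8 and C6. C9 is a stereocentre carrying a methyl group and a hydrogen atom, and C6 carries a hydrogen atom. C8 carries a dioxolane ring, attached through the carbon that stands between the two oxygen atoms of that ring. The product is an open-chain enone. C6-C9 rises to a double bond, drawn trans, and C9 is no longer a stereocentre. C8-C6 drops to a single bond. O1, now bonded to C8 alone, is the carbonyl oxygen: O1-C8 rises to a double bond. C8 is the ketone carbon of the product, bonded to C6 and to the dioxolane ring. Barriers are heights above the reactant at its lowest located minimum; every barrier here is an electronic energy at B3LYP-D3(BJ)/def2-SVP; every structure stays as optimised in the gas phase; a solvent model changes the energy alone. In the gas phase this step's barrier is 22.6 kcal/mol; in a conductor-like polarizable continuum model of acetonitrile it is 21.1 kcal/mol, and the shift is -1.5 kcal/mol. Across the 318 steps counted in this class, this change of medium moves the barrier by -1.7 kcal/mol in the median; -2.4 kcal/mol to -0.8 kcal/mol covers eight of ten steps; this step is one of the counted; it lies within that span. As for a further step of this class, its barrier in the gas phase less 1.7 kcal/mol stands for the one in the conductor-like model of acetonitrile; the margin on that is 0.9 kcal/mol, the farthest that the span runs from its median; the margin speaks of the shift alone and leaves open whether the continuum model is right; at 0.9 kcal/mol the margin is over half of the median's 1.7 kcal/mol: the rule says which way the barrier shifts rather than how far. Worked through for this step, 22.6 kcal/mol less 1.7 kcal/mol equals 20.9 kcal/mol; the barrier computed in the conductor-like model of acetonitrile is 21.1 kcal/mol, a distance of 0.2 kcal/mol, inside the margin; the barrier in the gas phase, left as it is, lies 1.5 kcal/mol from the value computed in the conductor-like model of acetonitrile.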